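How high is the barrier for this step, and how long is the new bond at the saddle point? Let us read the drawing together: `COc1ccc([C@@H]2N(c3cc(OC)c(OC)c(OC)c3)C(=O)[C:1]2=[CH2:4])cc1O.C[C:9](C)C>>COc1ccc([C@@H]2N(c3cc(OC)c(OC)c(OC)c3)C(=O)[C:1]2[CH2:4][C:9](C)(C)C)cc1O`. The substrate holds a four-membered ring of one nitrogen and three carbons. C1 belongs to that ring and is bonded to the carbonyl carbon and to the ring carbon that bears an aryl group. C4 is its methylene neighbour and carries two hydrogens. C9 is the radical carbon of the tert-butyl radical and carries three methyl groups. The change drawn is an attack of a carbon radical on the methylene carbon of an alkene that bears a carbonyl group. C4-C9 forms, C4-C1 becomes single, and the drawn product has its radical carbon at C1.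

The forecaster reasoned that the addition would be clearly exothermic, so the transition state should be early with a long forming bond. For a tertiary radical it expected repulsion among the methyl groups and the alkene hydrogens to keep that bond from being shorter. The forecaster thought that dispersion contact with this large substrate should stabilise the two partners. It reasoned that only part of that contact would remain at the saddle point, and that this loss would add to the barrier.

Now look at the geometry at the top of the climb. The computation gives C4-C9 measuring 2.32 Å at the saddle point, alongside C4-C1 at 1.34 Å in the transition structure. The forecast of 2.35 Å for C4-C9 turned out 0.03 Å too long. For comparison, the optimised structures have a C4-C1 length of 1.32 Å at the start of the path and C4-C1 at 1.47 Å at the path's end, beside C4-C9 measuring 1.56 Å at the path's end.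

So how high is the climb? The energies and coordinates were taken from OrbMol v2 (a neural network potential). Counting starts at the complex of the two partners, in gas-phase electronic energy. The calculation arrives at a barrier of 2.9 kcal/mol. The blind guess of 6.0 kcal/mol for the barrier came out 3.1 kcal/mol too high. The step closes with a -24.8 kcal/mol reaction energy, from one end of the path to the other. Only one starting arrangement and conformer of the partners was followed. The potential mimics ωB97M-V in def2-TZVPD.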